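`COC(=O)C[N+:8](=[CH2:1])[O-:9].CC(=O)[C:3](C)=[CH2:6]`

What actually happens, bond by bond, when this nitrone meets this alkene?

Let us begin with the bonds that have to be made. Two bonds form, C1-C6 and O9-C3. Two drawn double bonds change as well: C1-N8 drops to a single bond, and C6-C3 drops to a single bond. Here is the whole reaction as drawn, with labels on the reacting atoms: `COC(=O)C[N+:8](=[CH2:1])[O-:9].CC(=O)[C:3](C)=[CH2:6]>>COC(=O)C[N:8]1[CH2:1][CH2:6][C@:3](C)(C(C)=O)[O:9]1`

Read the left side slowly. In the nitrone, C1 is a methylene end joined to N8, and N8 carries the formal positive charge. O9 is bonded to N8 and carries the formal negative charge, and N8 also bears a methylene group that leads to the ester group. In the alkene, C6 is a methylene end joined to C3, and C3 carries a methyl group and the acetyl group. On the right side, N8, C1, C6, C3 and O9 make a ring of five atoms, and N8 keeps its bond to O9. C3 is now a stereocentre, with O9, C6, the methyl group and the acetyl group on it.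

As drawn, from left to right, this step is a 1,3-dipolar cycloaddition of a nitrone to an alkene.

The path here runs through an exo, s-cis transition state, with the acetyl group as the reference group.

Two conventions need stating before we follow that path. Unless something else is named, an energy here is an electronic energy at B3LYP-D3(BJ)/def2-SVP in the gas phase and a barrier is counted from the complex of the two partners. Charges are IAO charges and bond orders are Wiberg bond orders in the IAO basis.

Now keep your eye on two pairs of atoms, C1 with C6 and O9 with C3. 3% of the way along the stretch of the path in which the bonds change, the electronic energy at B3LYP-D3(BJ)/def2-SVP in the gas phase lies 3.7 kcal/mol above the complex of the two partners; C1-C6 measures 2.61 Å (bond order 0.08), O9-C3 measures 2.61 Å (0.05).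

Where does the transition state lie? 38% of the stretch of the path in which the bonds change lies before the transition state. Judged by how far the bond changes have come at the transition state, 36% on average (under 40% early, over 60% late), the transition state is early; the per cent of the stretch says where it lies on the way, which is another measure.

How high does it stand? The calculation gives a barrier that comes to 11.1 kcal/mol in electronic energy above the complex of the two partners at B3LYP-D3(BJ)/def2-SVP in the gas phase, and beside it stands a barrier that comes to 15.7 kcal/mol in electronic energy above the complex of the two partners at ωB97M-V/def2-TZVP//B3LYP-D3(BJ)/def2-SVP in the gas phase.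

Then comes the matter of the two new bonds. Do C1-C6 and O9-C3 change together or one after the other? Along the path C1-C6 changes before O9-C3. Stay with the saddle point for a moment: at the transition state, O9-C3 is less advanced than C1-C6. As for the form of the change, along the path the bonds change in one stage.

Turn to C1-C6 and O9-C3 once more. 97% of the way along the stretch of the path in which the bonds change, the electronic energy at B3LYP-D3(BJ)/def2-SVP in the gas phase lies 16.2 kcal/mol below the complex of the two partners; C1-C6 measures 1.54 Å (bond order 0.98), O9-C3 measures 1.57 Å (0.84).

Note that the point at 97% of that stretch is not the path's end: its energy stands 8.6 kcal/mol above the minimum at the product end of the path. The step has a -24.8 kcal/mol reaction energy in electronic energy between the minima at the two ends of the path at B3LYP-D3(BJ)/def2-SVP in the gas phase.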